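A dimethylboryl group and a difluoromethyl group stand on neighbouring carbons of one ring in the step `C[B:6](C)[C@@H:7]1[CH:4]=[CH:1][CH:3]=[C:9]1C(F)F>>C[B:6](C)[C@H:4]1[CH:7]=[C:9](C(F)F)[CH:3]=[CH:1]1`. The step drawn here, read from left to right, is a [1,5]-sigmatropic shift of a boryl group around a cyclopentadiene ring.

The reactant is a five-membered carbon ring with one saturated carbon, C7, which bears the boron atom B6 and a hydrogen and is a stereocentre as drawn. B6 carries two methyl groups beside its bond to C7, three bonds to carbon in all. C7 has two ring neighbours: C9 bears the difluoromethyl group and no hydrogen, and C4 bears a single hydrogen. The ring's two double bonds are C4-C1 and C3-C9, joined through the single bond C1-C3, and C1 and C3 each carry a hydrogen. The difluoromethyl group is one carbon with two fluorines and a hydrogen, attached at a doubly bonded ring carbon.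

In this step B6-C7 breaks and B6-C4 forms. Four ring bonds change order as drawn: C7-C9 rises to a double bond, C1-C3 rises to a double bond, C4-C1 drops to a single bond, and C3-C9 drops to a single bond. The two methyl groups remain on B6, and the difluoromethyl group remains on C9. In the product, C4 is the saturated ring carbon and the new stereocentre, bearing B6 and a hydrogen; C7 bears a hydrogen alone and stands between C4 and C9.

Geometries from B3LYP-D3(BJ)/def2-SVP; on them electronic energies in the gas phase, barriers from the reactant at its lowest located minimum. At B3LYP-D3(BJ)/def2-SVP this step's barrier is 7.1 kcal/mol, at B3LYP-D3(BJ)/def2-TZVP 7.3 kcal/mol: a move by +0.2 kcal/mol. Eight of ten of the 38 steps of its class computed alike show a move between +0.3 kcal/mol and +0.9 kcal/mol, with a median of +0.7 kcal/mol: this step lies under the lower end of that span. In eight of ten or more of these steps the class's median, added to the barrier at B3LYP-D3(BJ)/def2-SVP, gave the barrier at B3LYP-D3(BJ)/def2-TZVP to within 0.4 kcal/mol: on a next step of the class computed alike allow for that much. For this step the sum is 7.8 kcal/mol and the barrier at B3LYP-D3(BJ)/def2-TZVP 7.3 kcal/mol: 0.5 kcal/mol apart, outside the allowance; with nothing added the two barriers lie 0.2 kcal/mol apart; this step is itself among the 38 steps counted.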